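`[RhH2+:4]<-1<-2(<-[P:6](CCC[P:3]1(C)C)(C)C)(<-[CH:5](=[CH2:1]2)CN(C(c1cnc2n(ncc2c1N)CCC#CC)=O)C)<-[OH]C`

The organic partner is a tertiary amide whose nitrogen bears a methyl group and an allyl group, and the alkene carbons C1 and C5 of that allyl group sit side-on on Rh4: `[RhH2+:4]<-1<-2(<-[P:6](CCC[P:3]1(C)C)(C)C)(<-[CH:5](=[CH2:1]2)CN(C(c1cnc2n(ncc2c1N)CCC#CC)=O)C)<-[OH]C>>[RhH+:4]<-1([C@@H:5](CN(C(=O)c2cnc3n(ncc3c2N)CCC#CC)C)[CH3:1])(<-[P:3](C)(C)CCC[P:6]1(C)C)<-[OH]C`.

The step is a hydride shift from a cationic rhodium dihydride to the end carbon of a bound alkene. The acyl side of the amide is a pyridine ring fused to a pyrazole, with an amino group on the pyridine and a pentynyl chain on a pyrazole nitrogen, and the drawing keeps this whole part, triple bond and carbonyl oxygen included, apart from the metal. The neural network potential OrbMol v2 produced both geometries and energies. At the start Rh4 holds bis(dimethylphosphino)propane and methanol. The diphosphine closes a six-membered ring through P3 and P6, each phosphorus carries a pair of methyl groups, and the methanol sits on the metal through its oxygen. Rh4 also holds a second hydride alongside H4. The complex holds one positive charge overall, and no counterion was included. In the end drawing that second hydride is still on Rh4, C5 is an alkyl carbon singly bonded to the metal, and C1 has become a methyl group on C5. C1-H4 forms, and Rh4-H4 and Rh4-C1 pass into an agostic contact. This is a single step of the cycle, from a complex treated as formed.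

The drawing leaves several matters open. Must the alkene turn on the metal before H4 can reach C1? The alkene starts lined up with the bond from Rh4 to H4, so no turn is in the barrier. Does H4 leave Rh4 altogether once C1 carries it? At the end H4 and C1 are held by Rh4 in an agostic contact that is not drawn. How many arrangements of the ligands around Rh4 enter the account? One arrangement of the ligands was computed.

The shape follows from the atoms in motion, beginning with the hydrogen. Rh4-H4 goes from 1.58 Å in the starting form to 1.61 Å at the top of the barrier and to 1.83 Å in the final form. The angle Rh4-H4-C1 is 71° in the starting form, about 90° at the top of the barrier and 97° in the final form. C1-H4 is 1.19 Å in the final form. The saddle-point length of C1-H4 is left out, as the method fixes it less well. How does the alkene carbon frame respond? C5-C1 is 1.37 Å in the starting form, 1.42 Å at the top of the barrier and 1.50 Å in the final form. At the top of the barrier Rh4-C1 reads 2.23 Å; it is 2.27 Å in the starting form and 2.31 Å in the final form. Rh4-C5 is 2.16 Å at the top of the barrier and 2.07 Å in the final form. What do the two phosphorus atoms do meanwhile? Rh4-P3 runs from 2.38 Å through 2.34 Å at the top of the barrier to 2.25 Å. At the top of the barrier Rh4-P6 measures 2.31 Å; it is 2.27 Å in the starting form and 2.36 Å in the final form.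

The energies come last. OrbMol v2 approximates ωB97M-V/def2-TZVPD, and a small network trained at this level on similar steps corrected the electronic energies. Zero-point energy is not part of the electronic energies, and a hydrogen moves in this step. Values are gas-phase electronic energy, measured from the starting minimum. The hydride shift has a 3.1 kcal/mol barrier. The barrier belongs to a single starting conformer. The second minimum sits 2.8 kcal/mol below the first, with an activation barrier of 5.9 kcal/mol for the way back.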